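Notes to self on this step: `O(C)c1c(c(OC)cc(c1OC)CC1[C@@H]([CH2:9])C(C)(C)CCC=1)C(C)C.C(#N)[CH:5]=[CH2:2]>>COc1c(c(OC)c(c(c1)CC1=CCCC(C)([C@@H]1[CH2:9][CH2:2][CH:5]C#N)C)OC)C(C)C`. On the substrate, C9 is a methylene end with the unpaired electron, bonded to a ring carbon. That ring carbon has two neighbours in the ring: a carbon with two methyl groups and an alkene carbon that carries a methylene link to the arene. The ring is six-membered. The arene has three methoxy groups and an isopropyl group. On the acrylonitrile, C2 is the alkene carbon that carries only hydrogens, and C5 is the alkene carbon that holds the cyano group and one hydrogen. In the product, C5 has the unpaired electron, next to the cyano group. C9-C2 forms and C2-C5 becomes single. Nothing is drawn as breaking.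

The step is an addition of a carbon radical to an alkene with an acceptor group.

What to check: how close are C9 and C2 in the transition state, and how much has the alkene bond stretched there? The saddle point has a C9-C2 length of 2.35 Å at the transition state and a C2-C5 distance of 1.35 Å at the saddle point. Set beside that, the reactant side has C2-C5 measuring 1.33 Å at the path's reactant end. The product side has a C9-C2 distance of 1.53 Å in the path's last minimum and a C2-C5 distance of 1.49 Å at the end of the path.

How high is the barrier? For the energies, the measure is gas-phase electronic energy, from the complex of the two partners. Energies and structures stem from a neural network potential, OrbMol v2. The step has a 7.7 kcal/mol barrier. And where does the step finish? It comes out with a reaction energy of -27.7 kcal/mol between the two end minima. The start is one located arrangement of the partners, in one conformer, which need not be the lowest. The potential aims to copy ωB97M-V in def2-TZVPD.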